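`[CH2:1]=[NH+:4][CH2-:3].C[C:6](C)=[CH:7]C1CC1`

The bonds to make are C1-C6 and C3-C7, and the drawing of the step puts them in place: `[CH2:1]=[NH+:4][CH2-:3].C[C:6](C)=[CH:7]C1CC1>>C[C:6]1(C)[CH2:1][NH:4][CH2:3][C@@H:7]1C1CC1`. The step drawn here, read from left to right, is a 1,3-dipolar cycloaddition of an azomethine ylide to an alkene. On the left stands a three-atom chain with no carbon substituents. C1 is a methylene end joined by a double bond to N4, N4 carries one hydrogen and the formal positive charge, and C3 is another methylene end with the formal negative charge. The partner is an alkene with its double bond between C6 and C7. C6 bears two methyl groups, and C7 bears one hydrogen and a cyclopropyl ring. No bond is drawn as breaking outright. C1-N4 drops to a single bond, and C6-C7 drops to a single bond. The product is a neutral five-membered ring, a pyrrolidine. In it, N4 bears a hydrogen and no formal charge, C1 and C3 are ring methylene groups on either side of N4, C6 is a quaternary carbon, and C7 is a stereocentre. Counted from the separated molecules: electronic energies, gas phase, geometries from B3LYP-D3(BJ)/def2-SVP throughout. Between B3LYP-D3(BJ)/def2-SVP and B3LYP-D3(BJ)/def2-TZVP this step's barrier moves by +3.0 kcal/mol: from 2.2 kcal/mol to 5.2 kcal/mol. The median move among 170 steps of its class computed alike is +3.6 kcal/mol; eight of ten of those steps lie between +2.7 kcal/mol and +4.7 kcal/mol: this step lies inside that span. For a next step of this class computed alike, add the class's median to its barrier at B3LYP-D3(BJ)/def2-SVP and allow 1.1 kcal/mol either way for the barrier at B3LYP-D3(BJ)/def2-TZVP: in the class itself that held for eight of ten or more of the steps. If nothing is added, this step's barrier at B3LYP-D3(BJ)/def2-SVP is 3.0 kcal/mol off the one at B3LYP-D3(BJ)/def2-TZVP; the sum with the median, 5.8 kcal/mol, is 0.6 kcal/mol off, within the allowance. None of the 170 steps counted is this step.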